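Which bonds have to be made, and which have to lose bond order, between the labelled atoms of this reaction: `Cl[C:1]#[N+:4][O-:8].CC(=O)C1=CC(=O)[CH:3]=[CH:5]C1=O>>CC(=O)C1=CC(=O)[C@@H:3]2[O:8][N:4]=[C:1](Cl)[C@@H:5]2C1=O`? As drawn, from left to right, this step is a 1,3-dipolar cycloaddition of a nitrile oxide to an alkene. Look at the small molecule on the left. It is a chain of three reacting atoms: C1 is triple-bonded to N4, and N4 is singly bonded to O8. N4 carries the formal positive charge, O8 carries the formal negative charge, and C1 bears a chlorine atom. What about the molecule on the right? It is an acetyl-substituted benzoquinone: a six-membered carbon ring with two ring carbonyl groups, two carbon-carbon double bonds and an acetyl group on one ring carbon. The reacting double bond is C5-C3. Each of these two atoms carries one hydrogen and stands next to a ring carbonyl carbon. The other ring double bond, the one that bears the acetyl group, stays as drawn, and so do both ring carbonyl groups. So what do you have to do? You form two new bonds: C1-C5 joins the carbon end of the chain to one alkene carbon, and O8-C3 joins the oxygen end to the other. C1-N4 drops to a double bond, and C5-C3 drops to a single bond. Where does that leave you? With a new five-membered ring of C1, N4, O8, C3 and C5, fused to the six-membered ring at C5-C3. In this ring C1 keeps its chlorine, and C3 and C5 are stereocentres, each with its hydrogen. No formal charges remain. Counted from the complex of the two partners: electronic energies, gas phase, geometries from B3LYP-D3(BJ)/def2-SVP throughout. From the separated molecules this step's barrier at B3LYP-D3(BJ)/def2-SVP reads 0.6 kcal/mol; they first bind to a complex 8.7 kcal/mol below them, and from that complex the barriers here are counted. Keep basis-set superposition in mind: with a double-zeta basis, partners that sit close use each other's basis functions, so the complex and the saddle point both come out a few kcal/mol too low relative to the separated molecules. The barrier of this step: 9.3 kcal/mol at B3LYP-D3(BJ)/def2-SVP; 11.6 kcal/mol at ωB97M-V/def2-TZVP; the move, +2.3 kcal/mol. Over 1,474 steps of the class, computed alike, that change has a median of +2.7 kcal/mol; its middle eight tenths run from +1.7 kcal/mol to +3.5 kcal/mol: this step lies inside that span. A next step of this class computed alike: its barrier at B3LYP-D3(BJ)/def2-SVP plus the class's median, give or take 1.0 kcal/mol, is what to expect at ωB97M-V/def2-TZVP: it held in eight of ten or more of these steps. For this step too the sum came within the allowance: 12.0 kcal/mol, 0.4 kcal/mol from its barrier at ωB97M-V/def2-TZVP; with nothing added the two barriers lie 2.3 kcal/mol apart; this step is one of the 1,474 steps counted.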